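How close can somebody get to this transition state with nothing but the drawn structures to go on?

Start with what the forecaster could see: the structures, the bonds that change, the level and the medium. It could see no number of the calculation. The step as drawn is `C/[N+:6]([CH2-:8])=[CH:2]/[C:4](C)=O.C/[CH:7]=[CH:5]\C(F)(F)F>>C[N:6]1[CH2:8][C@H:7](C)[C@H:5](C(F)(F)F)[C@H:2]1[C:4](C)=O`. As drawn, from left to right, this step is a 1,3-dipolar cycloaddition of an azomethine ylide to an alkene. Partner A is `[CH2-:8]/[N+:6](C)=[CH:2]\[C:4](C)=O`, which bears C2, C4, N6 and C8, and partner B is `C/[CH:7]=[CH:5]\C(F)(F)F`, which bears C5 and C7.

Read the drawing first. C2 carries the acetyl group through C4, C8 is a bare methylene end, C5 carries the trifluoromethyl group and C7 carries a methyl group. C2-C5 and C8-C7 are the two bonds that form. The drawn product has a five-membered ring.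

The forecaster reasoned that the acetyl group would stabilise and hinder C2. It reasoned that C8 would be the more nucleophilic end. The forecaster argued that the trifluoromethyl group on C5 should make C7 the more electrophilic alkene carbon. It concluded that C8-C7 should be the shorter of the two forming bonds at the transition state, and that C2-C5 should stay longer. The forecaster judged that one bond under way and the other still long would place the transition state centrally on the path. It thought that an alkene with one substituent on each carbon would be activated only in part, and that its estimate of the barrier should rest on that.

Now the calculation. The path crosses a saddle point with a single imaginary frequency of 330i cm-1, and along the path the bonds change in one stage.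

Energies come next, and what follows is electronic energy at M06-2X/def2-TZVP on geometries from B3LYP-D3(BJ)/def2-SVP in the gas phase, with each barrier counted from the complex of the two partners, wherever nothing else is named. Level after level on the same structures (the saddle point and the minima on both sides, from B3LYP-D3(BJ)/def2-SVP), the barrier in electronic energy above the complex of the two partners in the gas phase reads 6.7 kcal/mol at B3LYP-D3(BJ)/def2-SVP, 8.2 kcal/mol at M06-2X/6-311+G(d,p), 9.5 kcal/mol at ωB97M-V/def2-TZVP, 10.8 kcal/mol at ωB97X-D/def2-TZVP and 9.7 kcal/mol at M06-2X/def2-TZVP. The blind forecast of 16.0 kcal/mol for the barrier in electronic energy above the complex of the two partners at M06-2X/def2-TZVP//B3LYP-D3(BJ)/def2-SVP in the gas phase came out 6.3 kcal/mol too high.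

Over the whole path the calculation has a reaction energy that comes to -40.8 kcal/mol between the minima at the two ends of the path, in electronic energy at M06-2X/def2-TZVP//B3LYP-D3(BJ)/def2-SVP in the gas phase. Then there is the price of reaching the saddle-point shapes. The electronic distortion energy of partner B at B3LYP-D3(BJ)/def2-SVP in the gas phase, 8.7 kcal/mol, is smaller than that of partner A, 9.9 kcal/mol. Against that stands an electronic interaction energy of -22.4 kcal/mol between the two distorted partners at the transition state at B3LYP-D3(BJ)/def2-SVP in the gas phase. Of the two pairings of frontier orbitals, the gap from the HOMO of partner B to the LUMO of partner A at B3LYP-D3(BJ)/def2-SVP, 6.5 eV, is larger than the gap from the HOMO of partner A to the LUMO of partner B at B3LYP-D3(BJ)/def2-SVP, 4.5 eV.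

Now the geometry of the saddle point. The optimised structure has C8-C7 measuring 2.22 Å at the transition state, and the path ends with C8-C7 measuring 1.55 Å at the product end of the path. The blind forecast of 2.15 Å for C8-C7 at the transition state came out 0.07 Å too short, which counts as a hit. The other forming bond shows C2-C5 measuring 2.54 Å, and the path ends with C2-C5 measuring 1.58 Å at the product end of the path. The blind forecast of 2.40 Å for C2-C5 at the transition state came out 0.14 Å too short, which counts as a hit.

Bond orders are the remaining question, and the bond orders are of Wiberg's kind, in the IAO basis and the charges are IAO charges, at B3LYP-D3(BJ)/def2-SVP. For the new bonds the saddle point has a bond order of 0.36 for C8-C7 at the transition state and a bond order of 0.21 for C2-C5. Among the bonds already present in the partners it has a bond order of 1.54 for C5-C7, a bond order of 1.13 for C2-C4 and a bond order of 1.34 for C8-N6. C8-C7 has covered 35% of the way to its product bond order, and C2-C5 has covered 21% of the way to its product bond order. The same structure has a synchronicity of 0.75 at the transition state. On average the two forming bonds stand at 28% of their change in bond order at the transition state. The blind forecast that the transition state would be central does not hold: the transition state is early.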